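On seeing `CC(C)(C)[C:6]#[N+:5][CH2-:4].[CH:9]#[CH:3]>>CC(C)(C)[C:6]1=[N:5][CH2:4][CH:3]=[CH:9]1`, the forecaster judged the methylene end C4 to be the nucleophilic end of the dipole and C6 to be its electrophilic end, which is probably mistaken, as the nucleophilic end of a simple nitrile ylide is usually the nitrile carbon, here C6. As drawn, from left to right, this step is a 1,3-dipolar cycloaddition of a nitrile ylide to an alkyne. Partner A is `[CH2-:4][N+:5]#[C:6]C(C)(C)C`, which bears C4, N5 and C6, and partner B is `[CH:9]#[CH:3]`, which bears C3 and C9. In the drawing N5 carries the formal positive charge and C4 the formal negative charge, C6 bears the tert-butyl group, and C3 and C9 are the two carbons of the triple bond. Two bonds form, C6-C9 and C4-C3, and they close a five-membered ring of C6, N5, C4, C3 and C9. In the drawn product C3 and C9 are joined by a double bond, C6 is doubly bonded to N5, and C4 is a ring methylene.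

Having taken C4 for the nucleophilic end, the forecaster reasoned that partner A would have a high-lying occupied orbital concentrated on C4, though that orbital is probably larger on C6. It reasoned that donation from that orbital into the empty orbital of partner B should carry the step. The forecaster expected the barrier to be raised by the tert-butyl group near C6, and it reasoned that bending two linear partners should cost energy as well. The forecaster pictured C4 reaching toward C3 as the supposed nucleophilic end, so the C4-C3 distance should be the shorter of the two. It reasoned that C6 would be the less nucleophilic end, on that same premise, and shielded by the tert-butyl group, and that C6-C9 should stay long. The forecaster reasoned that the step should release much energy. It concluded that the transition state should therefore resemble the separated reactants and be early.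

The first question is what the isolated molecules offer in their frontier orbitals. Partner A has the HOMO of partner A at -5.3 eV at B3LYP-D3(BJ)/def2-SVP and the LUMO of partner A at -0.2 eV at B3LYP-D3(BJ)/def2-SVP. Partner B has the HOMO of partner B at -8.0 eV at B3LYP-D3(BJ)/def2-SVP and the LUMO of partner B at 1.0 eV at B3LYP-D3(BJ)/def2-SVP. Across the two partners, the gap from the HOMO of partner B to the LUMO of partner A at B3LYP-D3(BJ)/def2-SVP, 7.8 eV, is larger than the gap from the HOMO of partner A to the LUMO of partner B at B3LYP-D3(BJ)/def2-SVP, 6.3 eV. The saddle point that connects the two sides has a single imaginary frequency of 336i cm-1.

The next question is what it costs to bring the partners into contact. Unless the sentence names something else, read every energy as electronic energy at ωB97M-V/def2-TZVP on geometries from B3LYP-D3(BJ)/def2-SVP in the gas phase and every barrier as measured from the separated molecules. Each partner pays for its change of shape, and here the electronic distortion energy of partner B at B3LYP-D3(BJ)/def2-SVP in the gas phase, 4.8 kcal/mol, is smaller than that of partner A, 9.1 kcal/mol. Against that cost stands an electronic interaction energy of -9.6 kcal/mol between the two distorted partners at the transition state at B3LYP-D3(BJ)/def2-SVP in the gas phase. The 9.1 kcal/mol of electronic energy to distort partner A, the 4.8 kcal/mol of electronic energy to distort partner B and the electronic interaction energy of -9.6 kcal/mol between them add up to the barrier of 4.3 kcal/mol in electronic energy above the separated molecules at B3LYP-D3(BJ)/def2-SVP in the gas phase. The climb itself comes out as a 6.7 kcal/mol barrier at ωB97M-V/def2-TZVP//B3LYP-D3(BJ)/def2-SVP in the gas phase, in electronic energy, above the separated molecules. The blind forecast of 8.0 kcal/mol for the barrier in electronic energy above the separated molecules at ωB97M-V/def2-TZVP//B3LYP-D3(BJ)/def2-SVP in the gas phase turned out 1.3 kcal/mol too high, which counts as a hit. Across the whole step the calculation has a reaction energy of -98.0 kcal/mol at ωB97M-V/def2-TZVP//B3LYP-D3(BJ)/def2-SVP in the gas phase, in electronic energy, between the separate, relaxed molecules of the two sides.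

The geometry comes next, starting with the bond that closes at C6. The optimised structure has C6-C9 measuring 2.46 Å at the transition state. The forecast of 2.75 Å for C6-C9 turned out 0.29 Å too long. The other new bond starts from C4. Here the structure has C4-C3 measuring 2.52 Å. The forecast of 2.25 Å for C4-C3 turned out 0.27 Å too short. Set side by side, C6-C9 at the transition state, 2.46 Å, is shorter than C4-C3, 2.52 Å. The ring closes with C6-C9 measuring 1.48 Å at the product end of the path and C4-C3 measuring 1.50 Å. Of the stretching of the two forming bonds in the imaginary mode, C4-C3 makes up 70%.

Lengths leave open how much bonding is present, and bond orders speak to that. The bond orders are of Wiberg's kind, in the IAO basis and the charges are IAO charges, at B3LYP-D3(BJ)/def2-SVP. The two new bonds carry a C6-C9 bond order of 0.21 at the transition state and a C4-C3 bond order of 0.20. Within the partners the structure shows a C9-C3 bond order of 2.73 and a C4-N5 bond order of 1.46. The pair of new bonds has a synchronicity of 0.94 at the transition state. C6-C9 has covered 18% of the way to its product bond order at the transition state, and C4-C3 has covered 20% of the way to its product bond order. On average the two forming bonds stand at 19% of their change in bond order. The blind forecast that the transition state would be early holds: the saddle point is early.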